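`CC1(C)Cc2nc(-c3cccs3)ccc2[C:4](=[O:6])C1.[RuH:1]1<-2<-3<-4<-5<-6(<-[NH2:3]CC[N]1S(=O)(C)=O)<-[c]1([cH]2[c]6([cH]5[c]3([cH]14)C)C)C`

Across the step, the pyridine ring with its thienyl group and the fused carbocycle with its geminal methyl groups stay unchanged, as does the aromatic ring ligand on Ru1. The step is drawn here: `CC1(C)Cc2nc(-c3cccs3)ccc2[C:4](=[O:6])C1.[RuH:1]1<-2<-3<-4<-5<-6(<-[NH2:3]CC[N]1S(=O)(C)=O)<-[c]1([cH]2[c]6([cH]5[c]3([cH]14)C)C)C>>CC1(C)Cc2nc(-c3cccs3)ccc2[C@H:4]([OH:6])C1.[Ru:1]<-1<-2<-3<-4<-56([N](CC[NH:3]6)S(C)(=O)=O)<-[cH]6[c]1(C)[cH]5[c]2([cH]3[c]64C)C`

The step is a transfer of two hydrogens, one from ruthenium and one from nitrogen, to a carbonyl group. By the drawing, C4-H1 and O6-H3 form while Ru1-H1 and N3-H3 break. OrbMol v2 (a neural network potential) produced energies and coordinates. The ligands of Ru1 at the start include mesitylene and a mesylated ethylenediamine. In the drawing, H1 sits on Ru1 as a hydride and H3 sits on N3, the amine end of the chelating diamine. The other nitrogen carries the sulfonyl group and stays on the metal. C4 is the carbonyl carbon, attached to the pyridine ring and to a methylene group of the saturated ring, and O6 is its oxygen. The end of the drawing shows a secondary alcohol at C4, now a stereocentre, and an amido ligand at N3.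

The drawing leaves several questions open. Do the partners stay together? How far has each hydrogen travelled at the transition state? Do the hydrogens move in one stage or in separate stages? On which side of the carbonyl group does the metal fragment lie?

At the start and at the end the two molecules lie together as a single complex. Bond lengths at the start and the end are left out, as too few were checked. Ru1-H1 is 1.91 Å at the transition state, and C4-H1 measures 1.23 Å at the transition state. N3-H3 stands at 1.15 Å at the saddle, and at the transition state O6-H3 is 1.37 Å. The hydride still bridges metal and carbon at the transition state, nearer to carbon, while the proton is on the move. The angle Ru1-H1-C4 is 151° at the saddle point, and at the saddle point the angle N3-H3-O6 comes to 166°. At the transition state O6-C4 is 1.33 Å, and at the transition state Ru1-N3 comes to 2.09 Å. In the arrangement computed, the aromatic ring on C4 points away from the ring ligand of Ru1. A stop on the way, at an ion pair in which only the hydride has moved, is not ruled out by this method, and it would mean a second saddle point.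

OrbMol v2 was fitted to ωB97M-V/def2-TZVPD; a small network trained at that level on similar steps corrected the electronic energies. Electronic energies include no zero-point energy, and a hydrogen moves in this step. The measure is gas-phase electronic energy, from the first minimum. The forward path requires a climb of 26.4 kcal/mol to the saddle point. The barrier counts from a single conformer and arrangement of the partners, and a lower one may exist. Counted from the start, the final form is 12.9 kcal/mol higher. The alcohol complex faces a return barrier of 13.5 kcal/mol.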